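Student: What happens, bond by bond, when this bicyclic ketone throws out a hydrogen molecule all by itself?

Start with what the drawing shows. The reactant is `O=C1[CH2:5][O:2][C@H]2C[C@@H:6]12`. A five-membered ring holds a carbonyl carbon, the methylene carbon C5, the ring oxygen O2 and two carbons that it shares with a fused three-membered ring. C5 sits between O2 and the carbonyl carbon and bears H5. C6 is one of the two fusion carbons, is also joined to the carbonyl carbon, and bears H6. The two carbons that give up hydrogen therefore stand on either side of the carbonyl carbon. In the step C5-H5 breaks, C6-H6 breaks, and H5-H6 forms. The hydrogen molecule leaves `[O-]C1=[C:6]2C[C@@H]2[O+:2]=[CH:5]1`, drawn with a negative formal charge on the former carbonyl oxygen and a positive one on O2, and C5-O2 rises to a double bond, as does the bond between C6 and the former carbonyl carbon, while the carbonyl bond drops to a single bond. The reacting atoms, counted through the carbonyl carbon, close a ring of five atoms at the transition state.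

A forecaster who saw only the structures went on from here. It reasoned that one hydrogen would have to leave with proton character and the other with hydride character. H6 was expected to be the proton-like one, since its electron pair could flow toward the carbonyl oxygen. H5 was expected to be the hydride-like one, pushed off by a lone pair of O2. The forecaster therefore expected C6-H6 to change before H5-H6. It argued that the bond between the two hydrogens would form only once both bonds to carbon were stretched, so the transition state should be late. It expected no intermediate, and the path should run in one stage. The forecaster judged that such an elimination, with no heteroatom or metal to take up hydrogen and with a charge-separated product, should be very demanding, and it guessed the barrier on that ground.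

Now follow the path. Two conventions come in here: by bond order is meant the Wiberg bond order in the IAO basis, by charge the IAO charge, and what follows is electronic energy at B3LYP-D3(BJ)/def2-SVP in the gas phase wherever nothing else is named, with each barrier counted from the minimum at the reactant end of the path.

Look at the three changing bonds on the reactant side of the summit: 29% into the stretch of the path in which the bonds change, the electronic energy at B3LYP-D3(BJ)/def2-SVP in the gas phase stands at 116.0 kcal/mol above the minimum at the reactant end of the path; H5-H6 is 1.20 Å long (bond order 0.18), C5-H5 is 1.43 Å long (0.69), C6-H6 is 1.44 Å long (0.62).

Where does the summit lie? In the calculation, the transition state lies at 55% of the stretch of the path in which the bonds change. On its position: the blind forecast that the transition state would be late holds: judged by how far the bond changes have come, the transition state is late.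

The height of that summit is the next question. The calculation gives a barrier of 130.3 kcal/mol in electronic energy above the minimum at the reactant end of the path at B3LYP-D3(BJ)/def2-SVP in the gas phase. With the second functional on the same geometry it gives a barrier of 134.7 kcal/mol in electronic energy above the minimum at the reactant end of the path at ωB97M-V/def2-TZVP//B3LYP-D3(BJ)/def2-SVP in the gas phase. On the height: the blind forecast of 95.0 kcal/mol for the barrier in electronic energy above the minimum at the reactant end of the path at B3LYP-D3(BJ)/def2-SVP in the gas phase came out 35.3 kcal/mol too low.

How do the two bonds to carbon and the new bond stand relative to one another? At the summit itself, at the transition state, H5-H6 is less advanced than C6-H6. On the sequence along the whole path: the blind forecast that C6-H6 would change before H5-H6 along the path has the numbers leaning for it: they put C6-H6 ahead, though not by enough on every measure for a firm call. On the shape of the path: the forecast that the path would run in one stage holds: along the path the bonds change in one stage.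

Finally, look at the same three distances close to the product end, where the hydrogen molecule is parting from the ring: 97% into the stretch of the path in which the bonds change, the electronic energy at B3LYP-D3(BJ)/def2-SVP in the gas phase stands at 115.7 kcal/mol above the minimum at the reactant end of the path; H5-H6 is 0.78 Å long (bond order 0.89), C5-H5 is 2.05 Å long (0.04), C6-H6 is 2.05 Å long (0.02).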